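`Br[C:1]([CH:7]=[CH2:9])=[CH2:8].C1CC1[CH:6]=[O:4]>>Br[C:1]1=[CH:7][CH2:9][O:4][C@@H:6](C2CC2)[CH2:8]1`

`Br[C:1]([CH:7]=[CH2:9])=[CH2:8].C[CH:6]=[O:4]>>C[C@H:6]1[CH2:8][C:1](Br)=[CH:7][CH2:9][O:4]1`

As drawn, from left to right, either reaction is a hetero-Diels-Alder reaction of a diene with a heterodienophile.

Same in both: the diene, a butadiene with bromine on C1, one of its two inner carbons. C7 is the other inner carbon, C8 and C9 are the methylene ends, and the drawn double bonds are C8-C1 and C7-C9. The heterodienophile is an aldehyde each time, with C6 double-bonded to O4. The bond changes are the same as well. Two bonds form, C8-C6 and C9-O4, and no bond breaks outright. C8-C1, C7-C9 and C6-O4 each drop to a single bond, and C1-C7 rises to a double bond.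

One group differs, the one on C6. The cyclopropyl member starts from cyclopropanecarbaldehyde, with a three-membered carbon ring on C6. The methyl member starts from acetaldehyde, with a methyl group on C6. The changed group stands on a reacting atom: C6 is one end of the new bond C8-C6. Each product is a ring of six atoms, running C1, C7, C9, O4, C6, C8, with bromine on C1. C6 is a stereocentre in each, bearing hydrogen and the member's group.

Two barriers that lie 1.0 kcal/mol or less apart count as too close to call; each structure is the one optimised at B3LYP-D3(BJ)/def2-SVP, whatever the level of its energy; both members' barriers are counted from the separated molecules; the barriers are given in electronic energy, in the gas phase. The members are compared by their exo transition states, and the endo ones are left out.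

The cyclopropyl member's barrier stands at 28.9 kcal/mol and the methyl member's at 26.5 kcal/mol at M06-2X/def2-TZVP: the methyl member has the lower barrier, by 2.4 kcal/mol.

The cyclopropyl member comes to a barrier of 28.7 kcal/mol at ωB97M-V/def2-TZVP, the methyl member to one of 26.8 kcal/mol, a gap of 1.9 kcal/mol with the methyl member as the lower.

Between M06-2X/def2-TZVP and ωB97M-V/def2-TZVP the two barriers move by -0.2 kcal/mol (the cyclopropyl member) and +0.3 kcal/mol (the methyl member): the gap (the methyl member's barrier less the cyclopropyl member's) goes from -2.4 kcal/mol to -1.9 kcal/mol and so moves by 0.5 kcal/mol.

Over 527 counted pairs, made of 530 reactions of this class, a barrier's move has a median size of 0.5 kcal/mol, a gap's move one of 0.2 kcal/mol, and eight of ten gaps move by no more than 0.4 kcal/mol; counted over the 379 pairs whose gap is called at M06-2X/def2-TZVP: the same order at ωB97M-V/def2-TZVP in 361, the other order in none, too close to call in 18; this pair is one of those counted.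

Turning to a further pair of the class, the gap at ωB97M-V/def2-TZVP is estimated as the gap at M06-2X/def2-TZVP, plus or minus 0.4 kcal/mol in eight cases of ten; against a gap's 0.2 kcal/mol, a barrier's own median move is 0.5 kcal/mol: twice as much or more; none of these numbers says how accurate either level is.

Here the gap moves by 0.5 kcal/mol, which is beyond the allowance of 0.4 kcal/mol; the methyl member has the lower barrier at M06-2X/def2-TZVP and at ωB97M-V/def2-TZVP alike: the order holds.

How often such an estimate holds was counted on some computed cases of the class; for further cases it may hold less often.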